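Bonds to track across `C[Si](C)(C)C[C:3]1=[CH:2][C@H:6](C)[N:1]=[N:7][CH2:9]1>>C[Si](C)(C)C[C:3](/[CH:2]=[CH:6]\C)=[CH2:9].[N:7]#[N:1]`: C6-N1 and C9-N7 break, C6-C2 and C3-C9 each rise to a double bond, C2-C3 drops to a single bond, and N7-N1 goes from a double bond to a triple bond.

The step drawn here, read from left to right, is a retro-Diels-Alder loss of dinitrogen from a 3,6-dihydropyridazine to a diene.

The reactant `C[C@H:6]1[CH:2]=[C:3](C[Si](C)(C)C)[CH2:9][N:7]=[N:1]1` is a six-membered ring; going round it, the atoms are C3, C2, C6, N1, N7 and C9. It holds two double bonds: one between C2 and C3, the other between the neighbouring nitrogens N1 and N7. Each nitrogen has one carbon partner in the ring: N1 is bonded to C6, and N7 to C9. These two carbons are linked through C2 and C3 on the other side of the ring. C6 is a stereocentre, carrying a methyl group and one hydrogen. C9 is a methylene, bonded to N7 and C3. C2 carries one hydrogen. C3 has no hydrogen; its substituent is the trimethylsilylmethyl group, a methylene that links C3 to a silicon bearing three methyl groups. None of the bonds inside that group changes.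

On the right the ring is gone and two molecules stand in its place: dinitrogen `[N:7]#[N:1]`, which holds N7 and N1, and the open-chain diene `[CH2:9]=[C:3](/[CH:2]=[CH:6]\C)C[Si](C)(C)C`. In the diene C9 is a terminal methylene, and C6 is no longer a stereocentre; its double bond is drawn with the methyl group and C3 cis.

The geometries come from B3LYP-D3(BJ)/def2-SVP; the barriers, electronic energies in the gas phase, count from the reactant at its lowest located minimum. +4.2 kcal/mol: by so much this step's barrier moves from B3LYP-D3(BJ)/def2-SVP, 14.5 kcal/mol, to ωB97M-V/def2-TZVP, 18.7 kcal/mol. Eight of ten of the 326 steps of its class computed alike show a move between +2.5 kcal/mol and +4.4 kcal/mol, with a median of +3.3 kcal/mol: this step lies inside that span. Add the class's median to a barrier at B3LYP-D3(BJ)/def2-SVP: in eight of ten or more of these steps the sum lay within 1.1 kcal/mol of the barrier at ωB97M-V/def2-TZVP; on a next step of the class allow for as much. This step's own sum, 17.8 kcal/mol, misses its barrier at ωB97M-V/def2-TZVP by 0.9 kcal/mol: within the allowance.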